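I have this step with two reaction energies beside it: what can I read off the structures, and how far apart are those two values?

Start with the drawing, and take it slowly: `c1ccc([C:5]#[N+:9][CH2-:1])cc1.FC(F)C[C:8]#[CH:7]>>FC(F)C[C:8]1=[CH:7][CH2:1][N:9]=[C:5]1c1ccccc1`.

As drawn, from left to right, this step is a 1,3-dipolar cycloaddition of a nitrile ylide to an alkyne.

Look at the groups on the reacting atoms. In the ylide `[CH2-:1][N+:9]#[C:5]c1ccccc1`, the two reacting atoms are the carbons C1 and C5, with the nitrogen N9 between them. C5 carries a phenyl ring. C1 is a methylene end and bears the formal negative charge, and the formal positive charge stands on N9. In the alkyne `[CH:7]#[C:8]CC(F)F`, C7 is the terminal carbon and carries one hydrogen. C8 carries a side chain of two carbons: a methylene group, linked to a carbon with two fluorine atoms. Neither alkyne carbon bears a formal charge.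

On the product side stands one molecule, `FC(F)C[C:8]1=[CH:7][CH2:1][N:9]=[C:5]1c1ccccc1`. Two bonds are new there. C5-C8 forms between the phenyl-bearing carbon and the alkyne carbon with the side chain. C1-C7 forms between the methylene end and the terminal alkyne carbon. No bond breaks as drawn. The atoms C1, C7, C8, C5 and N9 make up a five-membered ring. C8-C7, a triple bond in the alkyne, is a double bond in that ring. The triple bond from the phenyl-bearing carbon to the nitrogen of the ylide is a double bond in the ring as well. The product carries no formal charges.

The two reaction energies told here are taken between the separate, relaxed molecules of the two sides, as the product side's energy less the reactant side's; throughout this class two molecules become one; the geometries, the harmonic frequencies and the energies all come from one level, B3LYP-D3(BJ)/def2-SVP in the gas phase; 298.15 K, every species an ideal gas at 1 atm. In electronic energy the reaction energy is -92.6 kcal/mol, in free energy -72.7 kcal/mol: this step's correction comes to +19.9 kcal/mol. +15.7 kcal/mol is the entropy term by itself: two freely moving molecules have become one, which trades translation and rotation for vibration; the rest of the correction, +4.2 kcal/mol, is zero-point energy and thermal enthalpy. Leaving the class aside and counting all 22,021 computed steps in which two molecules become one, none larger than 28 non-hydrogen atoms, the median of the corrections is +18.1 kcal/mol and four in five fall between +16.1 kcal/mol and +19.7 kcal/mol; for a step whose class is not counted, that gives: electronic reaction energy plus 18.1 kcal/mol, margin 2.0 kcal/mol. That count is mostly of cycloadditions, though, and a whole class of any kind can lie outside its margin, often at about 15 kcal/mol. In this one class 296 steps are counted: median correction +19.5 kcal/mol, four fifths of them between +18.7 kcal/mol and +20.5 kcal/mol; the step told here stands inside that range. The class's rule gives a further step's reaction energy in free energy as its electronic reaction energy plus 19.5 kcal/mol, give or take 1.0 kcal/mol (how far that range reaches from its median); what the margin covers is the correction's spread, not the error of a reaction energy. On this step the coarser rule gives -74.5 kcal/mol against -72.7 kcal/mol computed: 1.8 kcal/mol apart, inside the coarser rule's margin of 2.0 kcal/mol. With the class's median instead, -92.6 kcal/mol plus 19.5 kcal/mol makes -73.1 kcal/mol, 0.4 kcal/mol away from the computed -72.7 kcal/mol, inside the class's margin of 1.0 kcal/mol; here the class's rule comes nearer.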